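Which bonds change in `C=[CH:5]/[N+:8](=C\N)[O-:7]>>C=[CH:5][O:7]/[N:8]=C/N`, and what barrier belongs to that step?

C5-O7 forms and C5-N8 breaks. The steps of one class all share one pattern of changing bonds between the same elements; in this step a carbon-oxygen bond forms and a carbon-nitrogen bond breaks; the members are steps that start from one molecule, taken from a public data set and computed anew. The class takes in which changing bonds share an atom and leaves out all else in a structure; in size the members go up to 10 non-hydrogen atoms.

The reactant is a nitrone that carries a vinyl group on its nitrogen. N8 bears a formal positive charge and O7 a formal negative charge, and O7 has N8 as its sole neighbour. Three atoms surround N8: O7, C5 of the vinyl group, and a carbon joined to N8 by a double bond. That carbon bears one hydrogen and an amino group. C5 is the inner carbon of the vinyl group: it bears one hydrogen, a double bond to the terminal methylene end, and its single bond to N8. The two changing bonds share C5, and their other ends, O7 and N8, are neighbours in the reactant.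

The product is a vinyl ether of an amidoxime and has no formal charges. New in it is the C5-O7 bond: O7 now bears C5 and N8, C5 bears O7 where it bore N8, and N8 has two neighbours, O7 and the carbon of its double bond.

In this class one molecule passes through the saddle point; level, geometries and harmonic frequencies: B3LYP-D3(BJ)/def2-SVP; an ideal gas, 298.15 K, 1 atm; barriers count from the minimum at the reactant end of the path. A Gibbs free energy of activation adds to the electronic barrier the changes in zero-point energy, thermal enthalpy and, times minus the temperature, entropy. -2.2 kcal/mol: that is the correction of this step, whose barrier is 44.8 kcal/mol in electronic energy and 42.6 kcal/mol in free energy. A lone molecule gives up neither its translation nor much of its rotation on the way up, so the entropy term stays small: -0.1 kcal/mol. Counted over 137 of the class's steps, the correction has a median of -2.3 kcal/mol; the middle four fifths reach from -3.4 kcal/mol to -0.6 kcal/mol; the step told here lies inside that range. The rule to carry over: electronic barrier less 2.3 kcal/mol gives the barrier in free energy, within 1.7 kcal/mol for at least four in five counted steps. Here: 44.8 kcal/mol less 2.3 kcal/mol leaves 42.5 kcal/mol, against 42.6 kcal/mol computed: 0.1 kcal/mol apart, inside the margin.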